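`C[Si](C)(C)O[C:2]([O:5][CH2:7][CH:8]=[CH2:4])=[CH2:3]`

C3-C4 forms and O5-C7 breaks when `C=CCOC(=C)O[Si](C)(C)C` rearranges to its isomer `C=CCCC(=O)O[Si](C)(C)C`. The labelled reactant is `C[Si](C)(C)O[C:2]([O:5][CH2:7][CH:8]=[CH2:4])=[CH2:3]`. Its central carbon, C2, carries three groups: a double bond to the methylene end C3, an oxygen bearing the trimethylsilyl group, and O5. From O5 a three-carbon chain runs on through the methylene carbon C7 to C8, which bears one hydrogen and is doubly bonded to the methylene end C4. Neither drawn molecule contains a ring. Read along the bonds that change, C3, C2, O5, C7, C8 and C4 make an open chain of six atoms whose two ends are C3 and C4, and at the transition state these reacting atoms form a ring of six atoms in a boat shape. Apart from hydrogen, the trimethylsilyloxy group on C2 is the one substituent on these six atoms; C3, C4 and C7 each carry hydrogens alone.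

In the same step, C2-O5 rises to a double bond and C3-C2 drops to a single bond, while C7-C8 rises to a double bond and C8-C4 drops to a single bond. The three-carbon chain that was tied to O5 through C7 is now tied to C3 through C4. The product is an open-chain trimethylsilyl ester with a terminal double bond, `C[Si](C)(C)O[C:2](=[O:5])[CH2:3][CH2:4][CH:8]=[CH2:7]`. C2 has become the carbonyl carbon, with O5 as its carbonyl oxygen, and the trimethylsilyloxy group remains on C2 as the ester oxygen with its silicon. C3 and C4 are now neighbouring methylene groups in the chain, C8 still bears its one hydrogen, and C7 is the methylene end of the new terminal double bond.

45 reactions that we have computed ourselves make up a card of this reaction's class: each, as drawn, a Claisen-type [3,3]-sigmatropic rearrangement of an allyl vinyl or allyl aryl ether, sulfide or amine, each with a path that joins its two ends; all of them are computed here along the path that passes through a boat-shaped saddle point, and start from an allyl vinyl ether with at most one group, at position 2. At ωB97M-V/def2-TZVP//B3LYP-D3(BJ)/def2-SVP in the gas phase, all energies are electronic; a barrier counts from the minimum at the reactant end of the path. The card's median barrier is 33.2 kcal/mol, and eight of ten of its barriers lie between 26.7 kcal/mol and 35.8 kcal/mol. With each member left out in turn, the median of the others misses its barrier by 2.0 kcal/mol on the mean and comes within two kcal/mol for 62% of them. For this reaction the estimate, the median of the other members, is 33.2 kcal/mol. Calculated, the barrier is 26.8 kcal/mol. Against the card's middle eight tenths this barrier lies at the span's lower edge. The estimate missed by 6.4 kcal/mol, too high; that is larger than the card's mean error of 2.0 kcal/mol. At the saddle point, for C3-C4 the card's middle eight tenths run from 2.39 Å to 2.53 Å, the card's estimate is 2.40 Å, the calculated length 2.52 Å; for O5-C7 the card's middle eight tenths run from 1.92 Å to 1.97 Å, the card's estimate is 1.94 Å, the calculated length 1.88 Å. The saddle point is early, judged by how far the bond changes have come.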